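Student: If a paper quotes a barrier for this ring contraction, how far does that number depend on the level that produced it?

Let us begin with the molecule itself, `C[C:3]1=[C:2](N)C[CH:1](C)[C:4]1=O`. It is a five-membered ring. C4 is the carbonyl carbon, and it is bonded on one side to C1 and on the other to C3. C1 carries a hydrogen and a methyl group, and its other ring neighbour is a methylene group. C3 carries a methyl group and is joined by a double bond to C2, which bears the amino group and is bonded to that same methylene group.

Now look at the product, `C[C:3](=[C:4]=O)[C:2]1(N)C[CH:1]1C`. C1-C4 breaks, and C1-C2 forms. C1, C2 and the methylene carbon are then all joined to one another, so a three-membered ring has closed, with the amino group still on C2. C2-C3 drops to a single bond, and C4-C3 rises to a double bond, which leaves C4 doubly bonded both to C3 and to its oxygen. At the saddle point the reacting atoms C1, C2, C3 and C4 form a ring of four atoms.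

That is what the drawings tell us. What stays open is a pair of questions. How high is the climb to that saddle point? And how much does the answer move when the same structures are evaluated with other functionals and another basis set?

To speak of energies we need a convention: the level is B3LYP-D3(BJ)/def2-SVP in the gas phase and the energies are given in electronic energy, unless something else is named; a barrier is counted from the minimum at the reactant end of the path.

For the climb, the calculation gives this result: with the saddle point and the minima on both sides kept as optimised at B3LYP-D3(BJ)/def2-SVP, the barrier in electronic energy above the minimum at the reactant end of the path in the gas phase comes to 75.7 kcal/mol at B3LYP/def2-SVP, 76.4 kcal/mol at M06-2X/def2-TZVP, 77.6 kcal/mol at ωB97M-V/def2-TZVP and 75.7 kcal/mol at B3LYP-D3(BJ)/def2-SVP.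

The reaction energy is the next thing to ask about, and at the geometry's own level the calculation gives a reaction energy of 50.1 kcal/mol in electronic energy between the minima at the two ends of the path at B3LYP-D3(BJ)/def2-SVP in the gas phase. With the dispersion term left out it gives a reaction energy of 49.7 kcal/mol in electronic energy between the minima at the two ends of the path at B3LYP/def2-SVP//B3LYP-D3(BJ)/def2-SVP in the gas phase. The next functional yields a reaction energy of 44.6 kcal/mol in electronic energy between the minima at the two ends of the path at M06-2X/def2-TZVP//B3LYP-D3(BJ)/def2-SVP in the gas phase. The remaining one yields a reaction energy of 47.3 kcal/mol in electronic energy between the minima at the two ends of the path at ωB97M-V/def2-TZVP//B3LYP-D3(BJ)/def2-SVP in the gas phase.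

Now the shifts of the barrier, level by level. As for dispersion, at B3LYP-D3(BJ)/def2-SVP, in electronic energy, the D3(BJ) dispersion term moves the barrier, counted from the minimum at the reactant end of the path, by 0.0 kcal/mol, which counts as about the same. Going from B3LYP-D3(BJ)/def2-SVP to M06-2X/def2-TZVP//B3LYP-D3(BJ)/def2-SVP, in electronic energy in the gas phase, moves the barrier, counted from the minimum at the reactant end of the path, by 0.7 kcal/mol, which counts as about the same. Going from B3LYP-D3(BJ)/def2-SVP to ωB97M-V/def2-TZVP//B3LYP-D3(BJ)/def2-SVP, in electronic energy in the gas phase, raises the barrier, counted from the minimum at the reactant end of the path, by 1.9 kcal/mol.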